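Groups at the reacting atoms, read straight off the drawing: `C[SiH:6](C)[CH2:8]/[CH:5]=[CH:7]/c1ccccn1>>C[SiH:6](C)[C@@H:7](c1ccccn1)[CH:5]=[CH2:8]`. The step drawn here, read from left to right, is a 1,3-silyl shift of an allylsilane.

Silicon comes first. Si6 carries two methyl groups and one hydrogen, and its fourth bond goes to C8. C8 is a methylene carbon with two hydrogens, bonded to Si6 on one side and to C5 on the other. C5 is an alkene carbon with one hydrogen, and it is double-bonded to C7. C7 also has one hydrogen, and its remaining bond goes to a pyridine ring, attached through the ring carbon next to the ring nitrogen. The C5-C7 double bond is drawn trans: C8 and the pyridine ring lie on opposite sides of it. The reacting chain is Si6, C8, C5, C7, four atoms in a row, with silicon at one end and the ring-bearing carbon at the other. The pyridine ring and the two methyl groups stay as they are: none of their bonds is among the changes.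

At silicon, Si6-C8 breaks and Si6-C7 forms: the silyl group keeps its two methyl groups and its hydrogen and moves from C8 to C7. Along the carbon chain, C5-C7 drops to a single bond and C8-C5 rises to a double bond. New in the product: C7 is a stereocentre bearing hydrogen, the pyridine ring, Si6 and C5, and C8 is a methylene end double-bonded to C5. The product is drawn as one enantiomer.

On geometries from B3LYP-D3(BJ)/def2-SVP throughout: electronic energies in the gas phase, with barriers from the reactant at its lowest located minimum. 47.8 kcal/mol at B3LYP/def2-SVP, 45.4 kcal/mol at B3LYP-D3(BJ)/def2-SVP: this step's barrier moves by -2.4 kcal/mol between the two. Eight of ten of the 138 steps of its class computed alike show a move between -2.6 kcal/mol and -0.4 kcal/mol, with a median of -1.6 kcal/mol: this step lies inside that span. What to allow for on a next step of this class computed alike: 1.2 kcal/mol around the barrier at B3LYP/def2-SVP with the class's median added, as in eight of ten or more of these steps. This step's own sum, 46.2 kcal/mol, misses its barrier at B3LYP-D3(BJ)/def2-SVP by 0.8 kcal/mol: within the allowance; without the median added the miss is 2.4 kcal/mol; this step is one of the 138 steps counted.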